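The diazo compound `C=C[C:1](=[N+:6]=[N-:9])C(=O)OC` carries an ester group and a vinyl group on C1, and both members pair it with a terminal alkyne. As drawn for the methoxymethyl member, `C=C[C:1](C(=O)OC)=[N+:6]=[N-:9].COCC[C:5]#[CH:4]>>C=C[C@@:1]1(C(=O)OC)[N:6]=[N:9][CH:4]=[C:5]1CCOC` has two bonds forming, C1-C5 and N9-C4, and a ring of five atoms closes. The ester and vinyl groups stay on C1 in the product, and C4 keeps its hydrogen.

The one change lies on the alkyne, and it sits off the reacting atoms. C5 bears a methylene in both members, and the varied group stands on that methylene. In the methoxymethyl member the alkyne is `C#CCCOC`. In the oxazol-2-yl member the alkyne is `C#CCc1ncco1`, with the methylene joined to the ring carbon that lies between nitrogen and oxygen.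

The forecaster reasoned that the ester and vinyl groups would lower the empty orbital of the diazo compound. It expected donation from the filled orbital of the alkyne to govern the approach. The forecaster judged that the oxazole ring would drain density through the methylene and weaken that donation. The forecaster expected the methoxymethyl member to have the lower barrier, and it guessed a size for the gap between the two members.

Here the level is ωB97M-V/def2-TZVP//B3LYP-D3(BJ)/def2-SVP in the gas phase, energies are told in electronic energy and a barrier is measured from the separated molecules, save where something else is named. The blind forecast that the methoxymethyl member would have the lower barrier does not hold: the barrier in electronic energy above the separated molecules at ωB97M-V/def2-TZVP//B3LYP-D3(BJ)/def2-SVP in the gas phase for the oxazol-2-yl member, 18.8 kcal/mol, is lower than that for the methoxymethyl member, 21.2 kcal/mol. On the size of the gap, the blind forecast of 1.2 kcal/mol for the gap by which the methoxymethyl member would lie below the other, both barriers taken in electronic energy above the separated molecules at ωB97M-V/def2-TZVP//B3LYP-D3(BJ)/def2-SVP in the gas phase, came out 3.6 kcal/mol too large. In the calculation, the barrier in electronic energy above the separated molecules at ωB97M-V/def2-TZVP//B3LYP-D3(BJ)/def2-SVP in the gas phase of the oxazol-2-yl member lies 2.4 kcal/mol below that of the methoxymethyl member.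

The transition states come next, through the two new bonds: C1-C5 runs to the carbon that bears the varied chain, and N9-C4 runs to the alkyne's terminal carbon. Bond orders are Wiberg bond orders in the IAO basis, at B3LYP-D3(BJ)/def2-SVP. The two members are about the same in the C1-C5 distance, the N9-C4 distance, the mean share of their change in bond order that the two forming bonds have made and the synchronicity, all at the transition state. In the oxazol-2-yl member, N9-C4 and C1-C5 are about equally far along at the transition state of the oxazol-2-yl member. The transition state is early in both members.

The step ends at `C=C[C@@]1(C(=O)OC)N=NC=C1CCOC` in one member and at `C=C[C@@]1(C(=O)OC)N=NC=C1Cc1ncco1` in the other. The methoxymethyl member comes to a reaction energy for the methoxymethyl member of -43.5 kcal/mol in electronic energy between the separate, relaxed molecules of the two sides at ωB97M-V/def2-TZVP//B3LYP-D3(BJ)/def2-SVP in the gas phase. The oxazol-2-yl member comes to a reaction energy for the oxazol-2-yl member of -44.5 kcal/mol in electronic energy between the separate, relaxed molecules of the two sides at ωB97M-V/def2-TZVP//B3LYP-D3(BJ)/def2-SVP in the gas phase. For comparison, the barrier in electronic energy above the separated molecules at B3LYP-D3(BJ)/def2-SVP in the gas phase for the oxazol-2-yl member, 13.1 kcal/mol, is lower than that for the methoxymethyl member, 14.6 kcal/mol.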